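`O=[C:9]1CC=C[CH2:1][NH:3]1`

The ring of four reacting atoms at the saddle point, C1, H1, C9 and N3, belongs to the step `O=[C:9]1CC=C[CH2:1][NH:3]1>>[H]/[N:3]=[CH:1]/C=C\C[CH:9]=O`. A carbon-hydrogen bond forms, a carbon-hydrogen bond breaks, a carbon-nitrogen bond breaks and a carbon-nitrogen single bond becomes a double bond: this pattern the step shares with the other members of its class, steps that start from one molecule, all from two public data sets, all recomputed at one level. The sorting looks at the changing bonds and at which of them share an atom, at nothing beyond in the molecule; the members hold up to 10 non-hydrogen atoms.

What is the starting molecule? It is a cyclic amide, a six-membered ring of five carbons and one nitrogen, drawn with one carbon-carbon double bond. C9 is the amide carbon: it carries the carbonyl oxygen, a bond to N3 and a bond to a ring methylene group. N3 bears one hydrogen and links C9 to C1. C1 is a methylene carbon: it bears H1 and a second hydrogen, and its remaining ring neighbour is a carbon of the double bond.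

Which bonds change, and between which atoms? H1 is bonded to C1 in the reactant and to C9 in the product: C1-H1 breaks and C9-H1 forms. C9-N3 breaks, and the six-membered ring opens. C1-N3, a single bond as drawn in the reactant, rises to a double bond.

What is new in the product? It is an open chain with an aldehyde at one end and an imine at the other. C9 now bears the oxygen, the former H1 and the chain carbon. N3 bears one hydrogen and is doubly bonded to C1, which bears one hydrogen.

One level throughout, B3LYP-D3(BJ)/def2-SVP, gas phase, geometries and harmonic frequencies included; in this class one molecule passes through the saddle point; each barrier is taken from the minimum at the reactant end of the path. The energy that vibrations keep at absolute zero, the zero-point energy, differs between starting point and saddle point: that difference is added to the electronic barrier. This step's barrier is 88.3 kcal/mol in electronic energy and 84.0 kcal/mol with zero-point energy: a correction of -4.3 kcal/mol. Four in five of 83 counted steps of the class show a correction from -5.1 kcal/mol to -3.6 kcal/mol, median -4.1 kcal/mol; this step's correction lies inside that range. To estimate a further step of this class, take 4.1 kcal/mol off its electronic barrier and expect to be within 1.0 kcal/mol, as for at least four in five counted steps. Applied here the rule yields 84.2 kcal/mol, the calculation 84.0 kcal/mol; that leaves 0.2 kcal/mol, which is inside the margin.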